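Student: How can the one saddle point of this step have several barriers, and which of them is the barrier?

Tutor: Begin with the drawn structures: `NC(=O)CN1CC[C@@H](N2C([C@@H]3CCC[N:7]3C2(C)C)=O)C1=O.[CH3:5][Br:6]>>CC1(C)N([C@@H]2CCN(CC(N)=O)C2=O)C(=O)[C@@H]2CCC[N@@+:7]21[CH3:5].[Br-:6]`. N7 stands in two rings at once and bears three carbons: a ring methylene, a ring methine, and a carbon with two methyl groups that also bears the other ring nitrogen. The methine carbon also bears a carbonyl group. On C5 sit three hydrogens and Br6. Between the two sides N7-C5 forms and C5-Br6 breaks, and the products carry a positive charge on N7 and a negative charge on Br6. The change drawn is an SN2 attack on an alkyl halide by a tertiary amine.

Now your question splits in two. How high does the saddle point lie in each kind of energy? And what is the zero of the count? For this answer, the measure is gas-phase electronic energy, from the separated molecules, except where stated. Energies and coordinates rest on a neural network potential, OrbMol v2. The calculation gives the step a 26.7 kcal/mol barrier in electronic energy above the separate molecules. The path began from a single initial conformer.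

Take the kind of energy next. What does the number become when we leave bare electronic energy? The treatment of low modes after Grimme puts each vibration's entropy between that of a harmonic oscillator and that of a free rotor, the softer the vibration the closer to the rotor, and keeps zero-point energy and enthalpy harmonic. In free energy the step comes out with a 39.7 kcal/mol barrier in free energy (1 atm, 298 K, low modes treated after Grimme) above the isolated molecules. Set beside the first number, on the scale of free energy, the barrier counted from the separate molecules stands 13.0 kcal/mol higher than in electronic energy.

And the zero of the count? Counting from the partners' complex instead of the separate molecules puts 2.5 kcal/mol on the electronic barrier. The step then carries a 29.2 kcal/mol barrier in electronic energy above the complex of the two partners. The free-energy counterpart is a 31.9 kcal/mol barrier in free energy above the complex of both partners. The potential approximates ωB97M-V/def2-TZVPD.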